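`COC(OC)[C:1](=[CH2:7])[CH2:2][B-:5](F)(F)[N+:9](C)=[CH2:6]`

Let us begin with the two bonds that define this step: C7-C6 has to form and C2-B5 has to break, and the board shows them in place: `COC(OC)[C:1](=[CH2:7])[CH2:2][B-:5](F)(F)[N+:9](C)=[CH2:6]>>COC(OC)[C:1]([CH2:7][CH2:6][N:9](C)[B:5](F)F)=[CH2:2]`. The step drawn here, read from left to right, is a transfer of the allyl group from boron to the imine carbon within the adduct of an allylborane with an imine, over a ring of six, giving an aminoborane.

Now we look at the atoms around those bonds. C2 is a methylene carbon held to B5, and B5 also carries two fluorines and N9. N9 carries a methyl group and is doubly bonded to the methylene carbon C6. On the other side, C1 is doubly bonded to the methylene carbon C7 and bears the dimethoxymethyl group. As drawn, B5 has a formal negative charge and N9 a formal positive charge. The drawing also asks for changes in the neighbouring bonds: C7-C1 drops to a single bond, N9-C6 drops to a single bond, and C1-C2 rises to a double bond.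

That leaves us with open questions. How far apart are C7 and C6 at the saddle point? How far has C2-B5 stretched? Does charge shift at the two ends of the new bond? And where between reactant and product does the saddle point lie?

At the transition state, the six atoms of the ring in which the bonds form and break lie roughly as in the chair form of cyclohexane. The optimised structure has lengths of 2.13 Å for C7-C6 and 1.77 Å for C2-B5 at the transition state. For scale, we can set beside these a C2-B5 distance of 1.64 Å at the reactant end of the path and a C7-C6 distance of 1.55 Å at the product end of the path.

To say how far each bond has come, we need a definition: by bond order is meant the Wiberg bond order in the IAO basis, by charge the IAO charge, at B3LYP-D3(BJ)/def2-SVP. C7-C6 has made 39% of its change in bond order at the transition state, and C2-B5 has made 25% of its change in bond order. Along the allyl unit, the saddle point has a C1-C2 bond order of 1.25 and a C7-C1 bond order of 1.48. On the imine side, we find an N9-C6 bond order of 1.45 and a B5-N9 bond order of 0.83.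

What about the charges at the new bond? The calculation places -0.06 e on C6 at the reactant end of the path and -0.09 e on C6 at the transition state. At its other end we read -0.34 e on C7 at the reactant end of the path and -0.32 e on C7 at the transition state.

Now we can place the saddle point on the path. On average the two forming and breaking bonds stand at 32% of their change in bond order, and this is an early transition state. The path runs in one stage.

How high is the climb, and where does the step end? The level is ωB97M-V/def2-TZVP//B3LYP-D3(BJ)/def2-SVP in the gas phase, the energies are given in enthalpy and a barrier is counted from the minimum at the reactant end of the path, unless something else is named. The climb comes out as a barrier of 6.8 kcal/mol in enthalpy above the minimum at the reactant end of the path at ωB97M-V/def2-TZVP//B3LYP-D3(BJ)/def2-SVP in the gas phase. For the whole step, we arrive at a reaction energy that comes to -24.3 kcal/mol in enthalpy between the minima at the two ends of the path at ωB97M-V/def2-TZVP//B3LYP-D3(BJ)/def2-SVP in the gas phase.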